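`O=[C:5]=[CH:6]C(F)(F)F.FC(F)(F)c1cccc([CH:8]=[O:3])c1`

C6-C8, C5-O3, C6-C5, C8-O3: which of these bonds have to be made and which broken in `O=[C:5]=[CH:6]C(F)(F)F.FC(F)(F)c1cccc([CH:8]=[O:3])c1>>O=[C:5]1[C@H:6](C(F)(F)F)[C@@H:8](c2cccc(C(F)(F)F)c2)[O:3]1`?

The step drawn here, read from left to right, is a [2+2] cycloaddition of a ketene with a carbonyl compound to a beta-lactone.

What are the two molecules on the left? The ketene `O=[C:5]=[CH:6]C(F)(F)F` has C5 as its carbonyl carbon, and C5 is double-bonded to C6. A trifluoromethyl group stands on C6. The second molecule, `[O:3]=[CH:8]c1cccc(C(F)(F)F)c1`, is a benzaldehyde with C8 as its aldehyde carbon and O3 as its aldehyde oxygen. The aryl ring on C8 carries a trifluoromethyl group of its own, meta to C8.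

Which bonds are new? Two bonds form, and each joins an atom of the ketene to an atom of the aldehyde. C6-C8 forms between two carbon atoms. C5-O3 forms between the ketene's carbonyl carbon and the aldehyde oxygen.

What becomes of the two double bonds at the reacting atoms? Each is broken in part. C6-C5 drops to a single bond. C8-O3 drops to a single bond as well.

What stands on the right? The product is the single molecule `O=[C:5]1[O:3][C@H:8](c2cccc(C(F)(F)F)c2)[C@H:6]1C(F)(F)F`. Its ring has four members. Read round that ring, the atoms are C5, C6, C8 and O3. C5 is now the carbonyl carbon of the lactone, and O3 is the ring oxygen. C6 and C8 are neighbouring stereocentres, and the drawing specifies the configuration at each.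

In this class two molecules become one; energies, geometries and harmonic frequencies alike come from B3LYP-D3(BJ)/def2-SVP, gas phase; both reaction energies are taken between the separate, relaxed molecules of the two sides, the reactant side's energy being taken off the product side's. For this step the calculation gives a reaction energy of -28.7 kcal/mol in electronic energy and of -24.6 kcal/mol with zero-point energy: its correction is +4.1 kcal/mol. Every vibration keeps some energy even at absolute zero, its zero-point energy; one molecule made from two has more vibrations than the two had together. Across all classes, over 22,029 computed steps in which two molecules become one (none larger than 28 non-hydrogen atoms), the correction has a median of +4.5 kcal/mol, and four in five lie between +3.4 kcal/mol and +5.6 kcal/mol; a step of an unknown class can go by this: add 4.5 kcal/mol to its electronic reaction energy, give or take 1.1 kcal/mol. That margin comes from the classes counted, most of them cycloadditions, and holds less often outside them. Narrowed to this class (383 counted steps) the median correction is +4.8 kcal/mol and four in five fall between +4.2 kcal/mol and +5.2 kcal/mol; this step lies under that range. The reaction energy with zero-point energy of a further step of this class is estimated by its electronic reaction energy plus 4.8 kcal/mol, the margin being 0.6 kcal/mol (how far that range reaches from its median); such a margin covers the correction alone and says nothing of how accurate either reaction energy is. The coarser rule, worked on this step, gives -24.2 kcal/mol where the calculation has -24.6 kcal/mol: 0.4 kcal/mol apart, inside the coarser rule's margin of 1.1 kcal/mol. The class's rule on this step: -28.7 kcal/mol plus 4.8 kcal/mol gives -23.9 kcal/mol, 0.7 kcal/mol from the computed -24.6 kcal/mol, outside the class's margin of 0.6 kcal/mol; of the two the rule by the count of molecules lands nearer.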